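`COC(=O)[C:2]1=[CH:6]C[CH:4]=[CH:5]1.FC(F)(F)[CH:8]=[O:7]>>COC(=O)[C:2]1=[CH:5][C@H:4]2C[C@@H:6]1[O:7][C@@H:8]2C(F)(F)F`

`COC(=O)[C:2]1=[CH:6]C[CH:4]=[CH:5]1.C[CH:8]=[O:7]>>COC(=O)[C:2]1=[CH:5][C@@H:4]2C[C@H:6]1[O:7][C@H:8]2C`

Each of the two reactions drawn here, read from left to right, is a hetero-Diels-Alder reaction of a diene with a heterodienophile.

One swap separates the two drawings: the group on C8, trifluoromethyl in the trifluoromethyl member and methyl in the methyl member. The diene is common to both, a cyclopentadiene with an ester group on C2. Its double bonds lie between C2 and C6 and between C4 and C5, a single bond joins C2 to C5, and a methylene carbon links C4 to C6. That leaves C4 and C6 as the two ends of the diene. The heterodienophile is an aldehyde: trifluoroacetaldehyde in the trifluoromethyl member, acetaldehyde in the methyl member. Its carbonyl carbon is C8 and its oxygen is O7.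

Same bond changes in both members. Two bonds form, C4-C8 and C6-O7, and no bond breaks outright. C8-O7 drops to a single bond, as do C4-C5 and C2-C6, while C5-C2 rises to a double bond.

Note on position: the swapped group sits directly on a reacting atom, C8, one end of the new bond C4-C8. The group's own bonds stay as drawn.

Products: bridged bicyclic ethers. A new ring of six atoms runs through C4, C5, C2, C6, O7 and C8, and the methylene carbon spans it between C4 and C6. The ester group stays on C2, the varied group on C8.

Each structure is the one optimised at B3LYP-D3(BJ)/def2-SVP, whatever the level of its energy; every barrier below is an electronic energy in the gas phase; the zero of both barriers is the separated molecules; a gap is called only where it is larger than 1.0 kcal/mol.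

At B3LYP-D3(BJ)/def2-SVP one finds a barrier of 8.2 kcal/mol for the trifluoromethyl member and of 18.5 kcal/mol for the methyl member: the two lie 10.3 kcal/mol apart, and the trifluoromethyl member has the lower barrier.

The trifluoromethyl member comes to a barrier of 12.6 kcal/mol at ωB97M-V/def2-TZVP, the methyl member to one of 21.9 kcal/mol; between the two lies a gap of 9.3 kcal/mol, the trifluoromethyl member being the lower.

From B3LYP-D3(BJ)/def2-SVP to ωB97M-V/def2-TZVP the trifluoromethyl member's barrier moves by +4.4 kcal/mol and the methyl member's by +3.4 kcal/mol: the gap (the methyl member's barrier less the trifluoromethyl member's) goes from +10.3 kcal/mol to +9.3 kcal/mol and so moves by 1.0 kcal/mol.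

With 509 pairs of 516 reactions of this class counted, a gap moves by 0.5 kcal/mol in the median where a barrier moves by 5.1 kcal/mol (sizes alone), and by 0.9 kcal/mol or less in eight pairs of ten; among the 357 pairs with a called gap at B3LYP-D3(BJ)/def2-SVP the order is the same at ωB97M-V/def2-TZVP for 331, the other way round for 1 and too close to call for 25; this pair is one of those counted.

Should a further pair of this class come up, the gap at B3LYP-D3(BJ)/def2-SVP stands for the gap at ωB97M-V/def2-TZVP, give or take 0.9 kcal/mol in eight cases of ten; against a gap's 0.5 kcal/mol, a barrier's own median move is 5.1 kcal/mol: twice as much or more; what is counted is how the change of level carries through a pair, not the error of either level.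

Here the gap moves by 1.0 kcal/mol and so lies beyond the 0.9 kcal/mol that eight of ten keep; the trifluoromethyl member has the lower barrier at B3LYP-D3(BJ)/def2-SVP and at ωB97M-V/def2-TZVP alike: the order holds.

How often such an estimate holds was counted on some computed cases of the class; for further cases it may hold less often.

The members are compared by their exo transition states, and the endo ones are left out.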